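`[cH:11]1[cH:9][cH:6][n:4][n:8][cH:7]1.C/[CH:1]=[CH:3]/C(F)(F)F>>C[C@H:1]1[C@@H:6]2[CH:9]=[CH:11][C@@H:7]([N:8]=[N:4]2)[C@@H:3]1C(F)(F)F`

`[cH:11]1[cH:9][cH:6][n:4][n:8][cH:7]1.C/[CH:1]=[CH:3]/C=O>>C[C@H:1]1[C@@H:6]2[CH:9]=[CH:11][C@@H:7]([N:8]=[N:4]2)[C@@H:3]1C=O`

One class holds both reactions shown: taken from left to right as drawn, either one is a Diels-Alder reaction of an azine with an alkene or allene.

The trifluoromethyl member and the formyl member share one azine on the left-hand side, a six-membered ring of four carbons, C6, C7, C9 and C11, and two adjacent nitrogens, N4 and N8. Beside it stands an alkene with its double bond between C1 and C3 and a methyl group on C1. The right-hand side of each member is a single bicyclic molecule, with C6 and C7 as bridgeheads joined by three two-atom bridges: C1-C3, N4-N8 and C9-C11. It has two bonds that the left-hand side lacks, C6-C1 and C7-C3, and no link between two atoms is gone. C1-C3 drops to a single bond. C6-N4, N8-C7, C9-C6 and C11-C7 each drop to a single bond, while N4-N8 and C11-C9 each rise to a double bond. The one group that is changed stands on C3: a trifluoromethyl group in the trifluoromethyl member, a formyl group in the formyl member. On each side of both reactions it sits on C3, an atom whose bonds change, and on the right-hand side that atom is bonded to C1 and C7.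

The level B3LYP-D3(BJ)/def2-SVP and electronic energy are common to the four reaction energies; lower means further towards the negative; at 1.0 kcal/mol or less apart, two reaction energies are too close to call; both reaction energies are defined alike: the difference between the separate, relaxed molecules of the two sides, with the left-hand side subtracted; the four numbers rest on the structures optimised in the gas phase. The trifluoromethyl member has a reaction energy of -9.8 kcal/mol in the gas phase, the formyl member one of -3.6 kcal/mol; the trifluoromethyl member's reaction energy is the lower of the two, by 6.2 kcal/mol. In a conductor-like polarizable continuum model of acetonitrile the trifluoromethyl member shows a reaction energy of -5.9 kcal/mol, the formyl member one of 0.6 kcal/mol: the trifluoromethyl member is lower in reaction energy by 6.5 kcal/mol. The difference, the formyl member's reaction energy less the trifluoromethyl member's, is what a formal exchange would cost or give: the formyl member's reaction forwards together with the trifluoromethyl member's backwards. The shifts from the gas phase to the conductor-like model of acetonitrile are +3.9 kcal/mol (the trifluoromethyl member) and +4.2 kcal/mol (the formyl member); that takes the difference from +6.2 kcal/mol to +6.5 kcal/mol: a change of 0.3 kcal/mol. From 277 reactions of this class 319 pairs were formed and counted: a pair's difference changes by a median of 0.7 kcal/mol, against 1.5 kcal/mol for a reaction energy alone, both as sizes; in eight pairs out of ten the change is 1.3 kcal/mol or less; ranking is possible in the gas phase for 233 pairs: in the conductor-like model of acetonitrile the ranking comes out the same in 207, opposite in none, too close to call in 26; this pair is one of the pairs counted for the class. Given a further pair from this class, the difference in the gas phase serves as the estimate in the conductor-like model of acetonitrile, to within 1.3 kcal/mol eight times out of ten; in 207 of the 233 ranked pairs the lower member stays the same; single reaction energies are shifted at least twice as much, 1.5 kcal/mol against 0.7 kcal/mol in the median; the accuracy of the continuum model is not what these counts test. This pair: a change of 0.3 kcal/mol in the difference, within the 1.3 kcal/mol that covers eight pairs in ten; and the trifluoromethyl member keeps the lower reaction energy from the gas phase to the conductor-like model of acetonitrile.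

How often such an estimate holds was counted on some computed cases of the class; for further cases it may hold less often.

With the geometries unchanged, a better level, ωB97M-V/def2-TZVP, gives gas-phase reaction energies of -13.3 kcal/mol for the trifluoromethyl member and -8.4 kcal/mol for the formyl member. In acetonitrile that makes -4.2 kcal/mol for the formyl member, which is downhill, not uphill.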